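Notes to self, reading the drawing before anything else. The ring of `Cc1ccccn1` has six atoms. In `Cc1cccc[n:9]1` the ring nitrogen N9 has a methyl-bearing ring carbon right beside it. In `C=CC[CH2:4][Cl:3]` the carbon C4 is a methylene with two hydrogens, and it carries Cl3. A single methylene stands between C4 and the terminal double bond. The whole step as drawn is `Cc1cccc[n:9]1.C=CC[CH2:4][Cl:3]>>C=CC[CH2:4][n+:9]1ccccc1C.[Cl-:3]`. N9-C4 forms and C4-Cl3 breaks. Two neutral partners go in; what comes out is a ring with a formal positive charge on N9, the butenyl chain now attached there, and a free chloride anion.

The step drawn here, read from left to right, is a Menshutkin-type alkylation of an azine at nitrogen by an alkyl halide.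

What would one guess from the structures alone? The forecaster pictured N9 attacking C4 from the back through a single transition state. It reasoned that an unbranched primary carbon should put up only mild resistance. The forecaster thought the double bond too far from C4 to help the transition state. It judged that the methyl group beside N9 would get in the way of the approach by more than its donation would help. The forecaster expected chloride to leave only moderately well and so to push the barrier up.

Then the far end of the path, where the two ions appear. The forecaster expected the surrounding medium to serve the two ions well. It reasoned that swapping a carbon-chlorine bond for a carbon-nitrogen bond, along with the full separation of charge, would work against the energy release.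

Now for the energies: barriers are counted from the complex of the two partners; unless something else is named they are given in electronic energy, in a conductor-like polarizable continuum model of acetonitrile, at ωB97M-V/def2-TZVP//B3LYP-D3(BJ)/ma-def2-SVP (with p functions on hydrogen); the geometries were optimised in that medium too.

How high is the climb from the complex to the saddle point? The calculation finds a 22.7 kcal/mol barrier in electronic energy above the complex of the two partners at ωB97M-V/def2-TZVP//B3LYP-D3(BJ)/ma-def2-SVP (with p functions on hydrogen) in a conductor-like polarizable continuum model of acetonitrile. The blind forecast of 25.0 kcal/mol for the barrier in electronic energy above the complex of the two partners at ωB97M-V/def2-TZVP//B3LYP-D3(BJ)/ma-def2-SVP (with p functions on hydrogen) in a conductor-like polarizable continuum model of acetonitrile came out 2.3 kcal/mol too high.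

Next question for later me: how far does that figure move when only the level of theory changes? The barrier in electronic energy above the complex of the two partners in a conductor-like polarizable continuum model of acetonitrile, always with the saddle point and the minima on both sides as optimised at B3LYP-D3(BJ)/ma-def2-SVP (with p functions on hydrogen), comes to 16.2 kcal/mol at B3LYP-D3(BJ)/ma-def2-SVP (with p functions on hydrogen), 18.2 kcal/mol at B3LYP-D3(BJ)/def2-TZVP, 23.3 kcal/mol at M06-2X/def2-TZVP, 21.5 kcal/mol at PBE0-D3(BJ)/def2-TZVP and 22.7 kcal/mol at ωB97M-V/def2-TZVP.

Last, where the step leads. The step ends with a reaction energy in electronic energy between the minima at the two ends of the path at ωB97M-V/def2-TZVP//B3LYP-D3(BJ)/ma-def2-SVP (with p functions on hydrogen) in a conductor-like polarizable continuum model of acetonitrile that comes to -16.4 kcal/mol. The path also carries a reaction energy in electronic energy between the minima at the two ends of the path at B3LYP-D3(BJ)/ma-def2-SVP (with p functions on hydrogen) in a conductor-like polarizable continuum model of acetonitrile that comes to -24.1 kcal/mol. The blind forecast of -5.0 kcal/mol for the reaction energy in electronic energy between the minima at the two ends of the path at ωB97M-V/def2-TZVP//B3LYP-D3(BJ)/ma-def2-SVP (with p functions on hydrogen) in a conductor-like polarizable continuum model of acetonitrile came out 11.4 kcal/mol too high.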